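The groups at the reacting atoms can be read from the reaction as drawn: `C[C:3](Br)=[CH2:7].FC(F)(F)[C:4](=[O:2])[O:9][OH:1]>>C[C@@:3]1(Br)[CH2:7][O:1]1.FC(F)(F)[C:4]([OH:2])=[O:9]`. As drawn, from left to right, this step is an epoxidation of an alkene by a peracid (the Prilezhaev reaction). In the alkene `[CH2:7]=[C:3](C)Br`, C3 bears a methyl group and a bromine atom, and C7 is a methylene end with two hydrogens; these two carbons share the double bond. In the peracid `[O:2]=[C:4]([O:9][OH:1])C(F)(F)F`, C4 is a carbonyl carbon: it bears a trifluoromethyl group, a double bond to O2 and a single bond to O9. O9 is linked to O1 by the peroxide bond, and O1 is the terminal oxygen, bearing H1. The atoms of the peracid that take part form a chain: O2, C4, O9, O1, H1. O1 is the atom transferred to the alkene. The C7-O1 bond and the C3-O1 bond form, one to each alkene carbon, and C7-C3 drops to a single bond. On the peracid side, the O1-O9 bond breaks and the O1-H1 bond breaks. H1 moves to the carbonyl oxygen, where the H1-O2 bond forms. O9-C4 rises to a double bond and C4-O2 drops to a single bond, and the two oxygens on C4 exchange roles. No bond to the bromine atom, the methyl group or the trifluoromethyl group changes. New in `C[C@@:3]1(Br)[CH2:7][O:1]1` is a three-membered ring of C3, C7 and O1, with the methyl group and the bromine atom on C3 as ring substituents. New in `[O:9]=[C:4]([OH:2])C(F)(F)F` is a carboxylic acid group on C4, with the former H1 on O2 and O9 as the carbonyl oxygen. On geometries from B3LYP-D3(BJ)/def2-SVP throughout: electronic energies in the gas phase, with barriers from the separated molecules. Between B3LYP-D3(BJ)/def2-SVP and B3LYP-D3(BJ)/def2-TZVP this step's barrier moves by +0.6 kcal/mol: from 9.2 kcal/mol to 9.8 kcal/mol. That move has a median of +1.9 kcal/mol in its class (149 steps computed alike) and runs from +0.8 kcal/mol to +3.1 kcal/mol in eight of ten: this step lies under the lower end of that span. What to allow for on a next step of this class computed alike: 1.2 kcal/mol around the barrier at B3LYP-D3(BJ)/def2-SVP with the class's median added, as in eight of ten or more of these steps. On this step itself 9.2 kcal/mol with the median added gives 11.1 kcal/mol, 1.3 kcal/mol from the 9.8 kcal/mol at B3LYP-D3(BJ)/def2-TZVP: outside that allowance.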